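Take the two reactions as drawn, `[CH2:8]=[O+:9][O-:2].c1csc([CH:6]=[CH2:3])c1>>c1csc([C@H:6]2[CH2:8][O:9][O:2][CH2:3]2)c1` and `[CH2:8]=[O+:9][O-:2].CC(C)C[CH:6]=[CH2:3]>>CC(C)C[C@@H:6]1[CH2:8][O:9][O:2][CH2:3]1`, and look at what sits on the reacting atoms. Both start from `[CH2:8]=[O+:9][O-:2]`, with a methylene end at C8 and a terminal oxygen at O2. The alkene carbon C3 is a methylene end in both reactions as well. What differs? Only the group on C6: a 2-thienyl ring in `[CH2:3]=[CH:6]c1cccs1`, an isobutyl chain in `[CH2:3]=[CH:6]CC(C)C`. That group sits directly on a reacting atom. C8-C6 forms at C6. O2-C3 forms at the other alkene carbon.

What should such a change do to the barrier? The forecaster reasoned that the electron-rich ring would conjugate with the double bond. It expected this to improve the frontier orbital interaction with the dipole in both directions. It also thought that the ring would delocalise positive character building at C6. The forecaster assumed that the isobutyl chain would offer no conjugation. It concluded that the 2-thienyl member would have the lower barrier, and it guessed a size for the gap.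

Energies are given in electronic energy at ωB97M-V/def2-TZVP//B3LYP-D3(BJ)/def2-SVP in the gas phase, unless something else is named, and a barrier is counted from the separated molecules. The blind forecast that the 2-thienyl member would have the lower barrier holds: the barrier in electronic energy above the separated molecules at ωB97M-V/def2-TZVP//B3LYP-D3(BJ)/def2-SVP in the gas phase for the isobutyl member, -1.3 kcal/mol, is higher than that for the 2-thienyl member, -2.5 kcal/mol. As to the size of the gap, the blind forecast of 2.5 kcal/mol for the gap by which the 2-thienyl member would lie below the other, both barriers taken in electronic energy above the separated molecules at ωB97M-V/def2-TZVP//B3LYP-D3(BJ)/def2-SVP in the gas phase, came out 1.3 kcal/mol too large, which counts as a hit.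

What has the change on C6 done to the barrier? The barrier in electronic energy above the separated molecules at ωB97M-V/def2-TZVP//B3LYP-D3(BJ)/def2-SVP in the gas phase of the isobutyl member lies 1.2 kcal/mol above that of the 2-thienyl member.

Now open each transition state, and ask about C8-C6 and then about O2-C3. By bond order is meant the Wiberg bond order in the IAO basis, at B3LYP-D3(BJ)/def2-SVP. How far has each bond come? O2-C3 and C8-C6 are about equally far along at the transition state of the 2-thienyl member. C8-C6 and O2-C3 are about equally far along at the transition state of the isobutyl member. And where on the path do you stand? The transition state is early in both members. Set the two side by side, and the two members are about the same in the mean share of their change in bond order that the two forming bonds have made, the share of its change in bond order that C8-C6 has made, the share of its change in bond order that O2-C3 has made and the synchronicity, all at the transition state.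

Where does each step end? In the rings of `c1csc(C2COOC2)c1` and `CC(C)CC1COOC1`. For the energy of that change, the reaction energy in electronic energy between the separate, relaxed molecules of the two sides at ωB97M-V/def2-TZVP//B3LYP-D3(BJ)/def2-SVP in the gas phase for the 2-thienyl member, -67.7 kcal/mol, is higher than that for the isobutyl member, -69.8 kcal/mol.

One last look at the barriers: the barrier in electronic energy above the separated molecules at B3LYP-D3(BJ)/def2-SVP in the gas phase for the 2-thienyl member, -5.5 kcal/mol, and that for the isobutyl member, -4.5 kcal/mol, are about the same.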